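`Br[C:4](=[CH2:6])[CH:9]=[O:5].C1C[CH:1]=[CH:7]O1>>Br[C:4]1=[CH:9][O:5][C@H:7]2OCC[C@H:1]2[CH2:6]1`

`CC[C:4](=[CH2:6])[CH:9]=[O:5].C1C[CH:1]=[CH:7]O1>>CC[C:4]1=[CH:9][O:5][C@H:7]2OCC[C@H:1]2[CH2:6]1`

Read from left to right, both reactions drawn here are of one class: each is a hetero-Diels-Alder reaction of a heterodiene with an alkene.

The single change between the two structures is the group on C4 of the aldehyde: a bromine atom in the bromo member, an ethyl group in the ethyl member. In each aldehyde the methylene end, C6, is double-bonded to C4, and C4 is also bonded to the aldehyde carbon C9, which carries the oxygen O5; the chain O5, C9, C4, C6 is the heterodiene. The alkene in both members is a five-membered cyclic enol ether, whose ring oxygen is bonded to C7 and whose double bond joins C7 to C1. In both members two bonds form, C6-C1 and O5-C7, and no pair of atoms loses its bond as drawn. C6-C4, C9-O5 and C1-C7 each drop to a single bond, and C4-C9 rises to a double bond. C4 forms neither new bond; the varied group therefore sits next to an atom that gains one, C6. Each product is bicyclic: a new six-membered ring, running O5, C9, C4, C6, C1, C7, shares the C1-C7 bond with the five-membered ring, and C7 bears two oxygens. The double bond of the new ring lies between C4 and C9, with the bromine atom or the ethyl group on C4.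

At 1.0 kcal/mol or less a gap counts as too close to call; for either member a barrier is the height above the separated molecules; the barriers are given in electronic energy, in the gas phase; the geometries come from B3LYP-D3(BJ)/def2-SVP for both levels.

At B3LYP/def2-SVP one finds a barrier of 14.9 kcal/mol for the bromo member and of 22.2 kcal/mol for the ethyl member; between the two lies a gap of 7.3 kcal/mol, the bromo member being the lower.

The barriers at B3LYP-D3(BJ)/def2-SVP are 6.2 kcal/mol for the bromo member and 13.8 kcal/mol for the ethyl member: the two lie 7.6 kcal/mol apart, and the bromo member has the lower barrier.

Between B3LYP/def2-SVP and B3LYP-D3(BJ)/def2-SVP the two barriers move by -8.7 kcal/mol (the bromo member) and -8.4 kcal/mol (the ethyl member): the gap (the ethyl member's barrier less the bromo member's) goes from +7.3 kcal/mol to +7.6 kcal/mol and so moves by 0.3 kcal/mol.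

For the 110 pairs counted in this class, which 138 reactions make up, a barrier's move has a median size of 7.3 kcal/mol, a gap's move one of 0.3 kcal/mol, and eight of ten gaps move by no more than 0.6 kcal/mol; counted over the 71 pairs whose gap is called at B3LYP/def2-SVP: the same order at B3LYP-D3(BJ)/def2-SVP in 64, the other order in none, too close to call in 7; the count takes in this pair too.

For a further pair of this class, the gap at B3LYP/def2-SVP stands for the gap at B3LYP-D3(BJ)/def2-SVP, give or take 0.6 kcal/mol in eight cases of ten; a single barrier is another matter: its median move, 7.3 kcal/mol, is at least twice the gap's, 0.3 kcal/mol; these numbers are on the change of level alone, not on how true either level is.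

This pair's own move of the gap, 0.3 kcal/mol, lies within the 0.6 kcal/mol that covers eight cases of ten; the order of the two holds, with the bromo member the lower at B3LYP/def2-SVP as at B3LYP-D3(BJ)/def2-SVP.

How often such an estimate holds was counted on some computed cases of the class; for further cases it may hold less often.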